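In `COC(=O)C[C:6]#[N+:7][S-:4].CC(=O)[C:5]#[CH:1]>>COC(=O)C[c:6]1[n:7][s:4][cH:1][c:5]1C(C)=O`, two bonds have to be made, C6-C5 and S4-C1, and none has to break. C6-N7 and C5-C1 stay in place: each is drawn as a triple bond on the left and as a ring bond on the right. In `COC(=O)C[C:6]#[N+:7][S-:4]`, C6 carries a methylene group, which in turn bears the methyl ester. C6 is triple-bonded to N7, which has a formal positive charge, and N7 is joined to S4, which has a formal negative charge. In `[CH:1]#[C:5]C(C)=O`, the triple bond runs between C5, which bears the acetyl group, and C1, which bears a hydrogen.

The product `COC(=O)C[c:6]1[n:7][s:4][cH:1][c:5]1C(C)=O` holds a five-membered ring. Going round it from C6, the atoms are N7, S4, C1 and C5, and C5 closes back onto C6. The acetyl group stands on C5 and the ester-bearing methylene group on C6, and these two ring atoms are neighbours. C6 and S4 come from the nitrile sulfide, C5 and C1 from the alkyne.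

The step drawn here, read from left to right, is a 1,3-dipolar cycloaddition of a nitrile sulfide to an alkyne.

The structures leave three matters open: the place of the transition state on the path, its height, and the order in which the two new bonds change. For the numbers that come, energies are given in electronic energy at B3LYP-D3(BJ)/def2-SVP in the gas phase, unless something else is named, and a barrier is counted from the complex of the two partners, and the bond orders are of Wiberg's kind, in the IAO basis.

Where does the transition state lie? The transition state comes at 27% of the stretch of the path in which the bonds change. Judged by how far the bond changes have come, the transition state is early. How high is the climb to it? The calculation gives a barrier of 9.9 kcal/mol in electronic energy above the complex of the two partners at B3LYP-D3(BJ)/def2-SVP in the gas phase, beside a barrier of 11.9 kcal/mol in electronic energy above the complex of the two partners at ωB97M-V/def2-TZVP//B3LYP-D3(BJ)/def2-SVP in the gas phase. How many stages does the path have? The path has a single stage.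

The pairs to look at along the path are C6 with C5 and S4 with C1. In the calculation, at 49% of the stretch of the path in which the bonds change the electronic energy at B3LYP-D3(BJ)/def2-SVP in the gas phase is 0.1 kcal/mol below the complex of the two partners, with C6-C5 at 2.03 Å (bond order 0.56), S4-C1 at 2.41 Å (0.59). Do C6-C5 and S4-C1 change together or one after the other? C6-C5 is half changed at 51% of the stretch of the path in which the bonds change, and S4-C1 is half changed at 52% of that stretch.

C6-C5 and S4-C1 are again the bonds to look at. On the computed path, at 100% of the stretch of the path in which the bonds change the electronic energy at B3LYP-D3(BJ)/def2-SVP in the gas phase is 65.4 kcal/mol below the complex of the two partners, with C6-C5 at 1.47 Å (bond order 1.16), S4-C1 at 1.84 Å (1.15). The point at 100% of that stretch is not the path's end: its energy stands 12.0 kcal/mol above the minimum at the product end of the path. The whole path has a -77.4 kcal/mol reaction energy in electronic energy between the minima at the two ends of the path at B3LYP-D3(BJ)/def2-SVP in the gas phase. For steps of this kind the more reliable ωB97M-V/def2-TZVP puts the reaction energy about 8 kcal/mol lower than B3LYP-D3(BJ)/def2-SVP does, which would make it about -85 kcal/mol for this step.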